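The bonds to be made and broken in `Fc1c(F)c(F)c(/[CH:6]=[CH:7]\[O:8][CH2:4][CH:2]=[CH2:5])c(F)c1F>>Fc1c(F)c(F)c([C@H:6]([CH2:5][CH:2]=[CH2:4])[CH:7]=[O:8])c(F)c1F` are C6-C5, which forms, and O8-C4, which breaks. On the left, C6 carries the ring with five fluorines and is double-bonded to C7, and C7 holds O8. O8 is joined at C4 to the allyl chain, whose methylene end is C5. On the right, C5 is bonded to C6, and C7 and O8 make up the aldehyde group. C7-O8 rises to a double bond and C4-C2 rises to a double bond, while C6-C7 drops to a single bond and C2-C5 drops to a single bond. As drawn, from left to right, this step is a Claisen-type [3,3]-sigmatropic rearrangement of an allyl vinyl or allyl aryl ether, sulfide or amine.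

What I want from a calculation on this step is a number for the climb. The saddle point and the minima on both sides were optimised at B3LYP-D3(BJ)/def2-SVP, and every other level here is a single point on those structures. At that saddle point the six atoms C6, C7, O8, C4, C2 and C5 form a ring, chair in shape. How high is the barrier at the level that found the geometry? What does each other level give for the same saddle point? By how much does each one differ from the geometry's own level?

From here on, the level is B3LYP-D3(BJ)/def2-SVP in the gas phase, the energies are given in electronic energy and a barrier is counted from the reactant at its lowest located minimum, unless something else is named. The climb comes to a barrier of 27.1 kcal/mol in electronic energy above the reactant at its lowest located minimum at B3LYP-D3(BJ)/def2-SVP in the gas phase. Next comes a barrier of 29.8 kcal/mol in electronic energy above the reactant at its lowest located minimum at B3LYP/6-31G(d)//B3LYP-D3(BJ)/def2-SVP in the gas phase. With the basis set held and another functional in its place, the calculation shows a barrier of 33.0 kcal/mol in electronic energy above the reactant at its lowest located minimum at M06-2X/6-31G(d)//B3LYP-D3(BJ)/def2-SVP in the gas phase. The next pair of levels shares one functional across two basis sets, and the first of them gives a barrier of 34.5 kcal/mol in electronic energy above the reactant at its lowest located minimum at ωB97X-D/def2-SVP//B3LYP-D3(BJ)/def2-SVP in the gas phase. Its partner gives a barrier of 32.5 kcal/mol in electronic energy above the reactant at its lowest located minimum at ωB97X-D/6-311+G(d,p)//B3LYP-D3(BJ)/def2-SVP in the gas phase. The last level in the line brings a barrier of 33.2 kcal/mol in electronic energy above the reactant at its lowest located minimum at ωB97M-V/def2-TZVP//B3LYP-D3(BJ)/def2-SVP in the gas phase.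

Now the reaction energies, in the same order of levels. The step has a reaction energy that comes to -15.1 kcal/mol in electronic energy between the reactant and the product, each at its lowest located minimum at B3LYP-D3(BJ)/def2-SVP in the gas phase. Next stands a reaction energy that comes to -13.1 kcal/mol in electronic energy between the reactant and the product, each at its lowest located minimum at B3LYP/6-31G(d)//B3LYP-D3(BJ)/def2-SVP in the gas phase. The third entry is a reaction energy that comes to -15.3 kcal/mol in electronic energy between the reactant and the product, each at its lowest located minimum at M06-2X/6-31G(d)//B3LYP-D3(BJ)/def2-SVP in the gas phase. The shared-functional pair brings a reaction energy that comes to -17.8 kcal/mol in electronic energy between the reactant and the product, each at its lowest located minimum at ωB97X-D/def2-SVP//B3LYP-D3(BJ)/def2-SVP in the gas phase. Its partner has a reaction energy that comes to -18.6 kcal/mol in electronic energy between the reactant and the product, each at its lowest located minimum at ωB97X-D/6-311+G(d,p)//B3LYP-D3(BJ)/def2-SVP in the gas phase. The line closes with a reaction energy that comes to -16.8 kcal/mol in electronic energy between the reactant and the product, each at its lowest located minimum at ωB97M-V/def2-TZVP//B3LYP-D3(BJ)/def2-SVP in the gas phase.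

Then the differences in the barrier, level by level, in that order again. For the first single point, set against B3LYP-D3(BJ)/def2-SVP, B3LYP/6-31G(d)//B3LYP-D3(BJ)/def2-SVP raises the barrier, counted from the reactant at its lowest located minimum, by 2.7 kcal/mol; both barriers are in electronic energy in the gas phase. With the other functional on that basis set, set against B3LYP-D3(BJ)/def2-SVP, M06-2X/6-31G(d)//B3LYP-D3(BJ)/def2-SVP raises the barrier, counted from the reactant at its lowest located minimum, by 5.9 kcal/mol; both barriers are in electronic energy in the gas phase. Within the shared-functional pair, set against B3LYP-D3(BJ)/def2-SVP, ωB97X-D/def2-SVP//B3LYP-D3(BJ)/def2-SVP raises the barrier, counted from the reactant at its lowest located minimum, by 7.4 kcal/mol; both barriers are in electronic energy in the gas phase. For its partner, set against B3LYP-D3(BJ)/def2-SVP, ωB97X-D/6-311+G(d,p)//B3LYP-D3(BJ)/def2-SVP raises the barrier, counted from the reactant at its lowest located minimum, by 5.4 kcal/mol; both barriers are in electronic energy in the gas phase. And for the last level in the line, set against B3LYP-D3(BJ)/def2-SVP, ωB97M-V/def2-TZVP//B3LYP-D3(BJ)/def2-SVP raises the barrier, counted from the reactant at its lowest located minimum, by 6.1 kcal/mol; both barriers are in electronic energy in the gas phase.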